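What does this fluorinated cation do, bond by bond, and how high is its barrier?

Let us take the groups at the reacting atoms from the drawing, `CC[C:6]([CH+]/[CH:5]=[CH:8]/F)=[CH2:3]>>CC[C+:6]1C=[CH:5][C@H:8](F)[CH2:3]1`. As drawn, from left to right, this step is a 4 pi electrocyclic ring closure of a pentadienyl cation.

C3 is a methylene end: it carries two hydrogens and is double-bonded to C6. C8, at the other end of the chain, carries one hydrogen and the fluorine atom, and it is double-bonded to C5. C6 carries the ethyl group, which is the only substituent on the chain apart from the fluorine. Between C6 and C5 stands an unlabelled carbon with one hydrogen, and this is the carbon drawn with the positive charge. C5 also bears one hydrogen. The reactant is therefore an open chain of five carbons, running C3, C6, the charged carbon, C5 and C8, with a double bond on each side of the cationic centre.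

Now follow the bonds. C3 and C8 are the two ends of that chain, and the C3-C8 bond forms, so a ring closes. C3-C6 drops to a single bond, and C5-C8 drops to a single bond as well. The product, `CC[C+:6]1C=[CH:5][C@H:8](F)[CH2:3]1`, has a new five-membered ring of carbon atoms. Its one double bond lies between C5 and the carbon that held the charge in the reactant. C6 now bears the positive charge along with the ethyl group, C3 is a ring methylene, and C8 bears the fluorine and one hydrogen and is drawn as a stereocentre.

Both barriers are electronic energies in the gas phase, counted from the reactant at its lowest located minimum, on geometries from B3LYP-D3(BJ)/def2-SVP. This step's barrier reads 12.2 kcal/mol at B3LYP-D3(BJ)/def2-SVP and 9.7 kcal/mol at ωB97M-V/def2-TZVP, a move by -2.5 kcal/mol. The class's own record, 188 steps computed alike: a median move of -2.1 kcal/mol, eight of ten from -4.1 kcal/mol to -0.4 kcal/mol: this step lies inside that span. A next step of this class computed alike: its barrier at B3LYP-D3(BJ)/def2-SVP plus the class's median, give or take 2.0 kcal/mol, is what to expect at ωB97M-V/def2-TZVP: it held in eight of ten or more of these steps. For this step too the sum came within the allowance: 10.1 kcal/mol, 0.4 kcal/mol from its barrier at ωB97M-V/def2-TZVP; taken as it is, the barrier at B3LYP-D3(BJ)/def2-SVP misses that at ωB97M-V/def2-TZVP by 2.5 kcal/mol; this step is itself among the 188 steps counted.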